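`Fc1ccc([N:3]=[N+:1]=[N-:9])cc1.CC(=O)OC[C:8]#[C:7]C`

The ring in which the bonds change has five atoms: N3, N1 and N9 of the azide, C7 and C8 of the alkyne, as the reaction shows: `Fc1ccc([N:3]=[N+:1]=[N-:9])cc1.CC(=O)OC[C:8]#[C:7]C>>CC(=O)OC[c:8]1[n:9][n:1][n:3](-c2ccc(F)cc2)[c:7]1C`. As drawn, from left to right, this step is a 1,3-dipolar cycloaddition of an azide to an alkyne. On the left, the azide is a chain of three nitrogens, with N1 in the middle carrying the formal positive charge and N9 at the open end carrying the formal negative charge. N3 is the nitrogen joined to the benzene ring, and that ring has fluorine at the position opposite N3. In the alkyne, C7 carries a methyl group, while C8 carries a methylene group joined to the oxygen of an acetate ester. Two bonds form, N3-C7 and N9-C8, and with them the five-membered ring of the product closes. Each of these new bonds joins an end nitrogen of the azide to a carbon of the alkyne, and N1 takes part in neither. In the drawn ring, the aryl-bearing N3 stands beside C7 and its methyl group, and N9 stands beside C8 and its side chain. C7-C8, drawn triple in the alkyne, is a ring bond in the product; N3-N1 and N1-N9 are ring bonds there as well. The benzene ring and the ester side chain stand outside the ring of five.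

What follows is electronic energy at B3LYP-D3(BJ)/def2-SVP in the gas phase, with each barrier counted from the complex of the two partners, wherever nothing else is named. For the bonds, by bond order is meant the Wiberg bond order in the IAO basis, by charge the IAO charge. Where does the transition state lie along the path? The transition state lies at 28% of the stretch of the path in which the bonds change. What lengths and bond orders do N3-C7 and N9-C8 have at that point? 28% of the way along the stretch of the path in which the bonds change, the electronic energy at B3LYP-D3(BJ)/def2-SVP in the gas phase lies 21.1 kcal/mol above the complex of the two partners; N3-C7 measures 2.28 Å (bond order 0.24), N9-C8 measures 2.12 Å (0.31). How high does this saddle point stand? The calculation finds a barrier that comes to 21.1 kcal/mol above the complex of the two partners, in electronic energy at B3LYP-D3(BJ)/def2-SVP in the gas phase. Beside it stands a barrier that comes to 25.1 kcal/mol above the complex of the two partners, in electronic energy at ωB97M-V/def2-TZVP//B3LYP-D3(BJ)/def2-SVP in the gas phase. How far along their way are the two forming bonds at the saddle point? Early or late is judged here by the bond orders: on average the two forming bonds have come 21% of their way at the transition state (early under 40%, late over 60%), which makes it early; the place on the way, in per cent of the stretch, is a second measure. The path runs in one stage.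

What lengths and bond orders do N3-C7 and N9-C8 reach towards the close of that stretch? 99% of the way along the stretch of the path in which the bonds change, the electronic energy at B3LYP-D3(BJ)/def2-SVP in the gas phase lies 42.4 kcal/mol below the complex of the two partners; N3-C7 measures 1.44 Å (bond order 1.16), N9-C8 measures 1.38 Å (1.27). The path goes on beyond the point at 99% of that stretch: the energy there is still 20.5 kcal/mol above the minimum at the product end of the path. The step comes out with a -62.9 kcal/mol reaction energy between the minima at the two ends of the path, in electronic energy at B3LYP-D3(BJ)/def2-SVP in the gas phase.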